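`O=c1o[c:3](-c2ccccc2)[cH:6][cH:4][cH:7]1.C[C:5]#[CH:9]>>C[C:5]1=[CH:9][C@:3]2(c3ccccc3)OC(=O)[C@H:7]1[CH:4]=[CH:6]2`

`O=c1o[c:3](-c2ccccc2)[cH:6][cH:4][cH:7]1.[CH:5]#[CH:9]>>O=C1O[C@@:3]2(c3ccccc3)[CH:6]=[CH:4][C@@H:7]1[CH:5]=[CH:9]2`

Taken from left to right as drawn, the one reaction is a Diels-Alder reaction of a 2-pyrone with an alkyne and so is the other.

The one change between the two structures lies on C5 of the alkyne: the methyl member carries a methyl group there, the hydrogen member a hydrogen atom. On the left-hand side of each reaction stand two molecules: the same phenyl-substituted pyrone, a six-membered ring of five carbons and one oxygen, and the alkyne, which is propyne in the methyl member and ethyne in the hydrogen member. On the right-hand side of each stands one bridged bicyclic lactone. In both reactions the right-hand side has two bonds that the left-hand side lacks: C7-C5 and C3-C9. Each joins a pyrone carbon to an alkyne carbon, C7 being the ring carbon beside the carbonyl carbon and C3 the ring carbon that bears the phenyl group and the ring oxygen. No connection between two atoms of the left-hand side is gone. In the pyrone ring, C6-C3 and C7-C4 drop to single bonds and C4-C6 rises to a double bond. C5-C9, triple on the left-hand side, is double on the right-hand side. The changed group sits on an atom whose bonds change, on each side of the reaction: C5 is an alkyne carbon on the left-hand side and on the right-hand side a ring carbon bonded to C7 and C9.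

One definition serves both members: right-hand side less left-hand side, taken between the separate, relaxed molecules of the two sides; reaction energies are ranked with their signs, the more negative being the lower, and not ranked at 1.0 kcal/mol or less apart; reactants and products keep their gas-phase structures, and the solvent model is applied to these in a single-point calculation; the level B3LYP-D3(BJ)/def2-SVP and electronic energy are common to the four reaction energies. In the gas phase the methyl member shows a reaction energy of -30.8 kcal/mol, the hydrogen member one of -32.6 kcal/mol: the hydrogen member is lower in reaction energy by 1.8 kcal/mol. The reaction energies in a conductor-like polarizable continuum model of toluene are -29.4 kcal/mol (the methyl member) and -31.0 kcal/mol (the hydrogen member); the hydrogen member's reaction energy is the lower of the two, by 1.6 kcal/mol. Subtracting the methyl member's reaction energy from the hydrogen member's gives the energy of a formal exchange: the hydrogen member's reaction forwards, the methyl member's backwards. As the medium changes, the methyl member's reaction energy shifts by +1.4 kcal/mol, the hydrogen member's by +1.6 kcal/mol; with its sign, the difference is -1.8 kcal/mol before and -1.6 kcal/mol after the change, 0.2 kcal/mol apart. For this class the count runs over 533 pairs, which draw on 315 reactions: the median shift of a reaction energy is 1.1 kcal/mol in size, the median change of a difference 0.3 kcal/mol; eight in ten differences change by 0.5 kcal/mol or less; a lower member can be named in the gas phase in 414 pairs: in the conductor-like model of toluene the same member is lower in 395, the other in none, and the call is too close in 19; that count includes this pair. For a pair of the class that was not counted, carry the difference in the gas phase over unchanged; eight times out of ten the difference in the conductor-like model of toluene lies within 0.5 kcal/mol of that; of the 414 ranked pairs the ranking survives in 395; for a single reaction energy the median shift is 1.1 kcal/mol, two times the difference's 0.3 kcal/mol or more; what is measured is the change of medium, not the error of the continuum model. This pair's own difference changes by 0.2 kcal/mol between the two settings, within the rule's 0.5 kcal/mol; the hydrogen member stays the lower member, in the gas phase and in the conductor-like model of toluene.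

How often such an estimate holds was counted on some computed cases of the class; for further cases it may hold less often.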